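`CO/[CH:2]=[CH:8]/[CH:6]=[CH2:9].C[C:7](C=O)=[CH2:3]`

Six atoms form the ring in which the bonds change: C2, C8, C6 and C9 of the diene, C3 and C7 of the dienophile. For the methoxy member the reaction is drawn as `CO/[CH:2]=[CH:8]/[CH:6]=[CH2:9].C[C:7](C=O)=[CH2:3]>>CO[C@@H:2]1[CH:8]=[CH:6][CH2:9][CH2:3][C@@:7]1(C)C=O`. In this one step C9-C3 and C2-C7 form, C6-C8 rises to a double bond, and C9-C6, C8-C2 and C3-C7 each drop to a single bond. The atoms that meet are not alike as drawn: C9 and C3 each bear two hydrogens, while C7 carries a methyl and a formyl group and C2 carries one hydrogen and the methoxy group. The other member is drawn as `C/[CH:2]=[CH:8]/[CH:6]=[CH2:9].C[C:7](C=O)=[CH2:3]>>C[C@@H:2]1[CH:8]=[CH:6][CH2:9][CH2:3][C@@:7]1(C)C=O`. Its dienophile is the same, and a methyl group stands on C2 in place of the methoxy group. The varied group sits directly on an atom that gains a bond, at one end of the diene chain, and C8 is its neighbour in the ring.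

What does this one exchange do to the barrier? How far has C2-C7 come beside C9-C3 in each member? How evenly do the two bonds change, what charge sits on C2, and where does the step end?

For the energies, here the level is ωB97M-V/def2-TZVP//B3LYP-D3(BJ)/def2-SVP in the gas phase, energies are told in electronic energy and a barrier is measured from the separated molecules, save where something else is named. The members are compared by their exo transition states, and the endo ones are left out. Across the pair, from the methyl member to the methoxy member the barrier in electronic energy above the separated molecules at ωB97M-V/def2-TZVP//B3LYP-D3(BJ)/def2-SVP in the gas phase goes down by 1.3 kcal/mol, from 19.9 kcal/mol to 18.6 kcal/mol.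

For the transition states, by bond order is meant the Wiberg bond order in the IAO basis, by charge the IAO charge, at B3LYP-D3(BJ)/def2-SVP. The group stands on C2. The bond to ask about is C2-C7. At the transition state of the methoxy member, C2-C7 is less advanced than C9-C3, and at the transition state of the methyl member, C2-C7 is less advanced than C9-C3. How evenly the two bonds change is a matter of one number for each member: the synchronicity at the transition state of the methyl member, 0.56, is larger than that at the transition state of the methoxy member, 0.45. On the atom that bears the group, the charge on C2 at the transition state of the methyl member, -0.09 e, is more negative than that at the transition state of the methoxy member, 0.10 e. Beyond that atom, the methoxy member shows C7 with a charge of -0.07 e at the transition state of the methoxy member and C9 with a charge of -0.26 e. The methyl member shows C7 with a charge of -0.05 e at the transition state of the methyl member and C9 with a charge of -0.24 e. As for the progress of the step, the transition state is early in both members. The two members are about the same in the mean share of their change in bond order that the two forming bonds have made and the charge on C3, all at the transition state.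

Where does the step end? The reaction energy in electronic energy between the separate, relaxed molecules of the two sides at ωB97M-V/def2-TZVP//B3LYP-D3(BJ)/def2-SVP in the gas phase for the methoxy member, -37.8 kcal/mol, is higher than that for the methyl member, -40.6 kcal/mol. For the barriers once more, the barrier in electronic energy above the separated molecules at B3LYP-D3(BJ)/def2-SVP in the gas phase for the methoxy member, 10.2 kcal/mol, is lower than that for the methyl member, 12.2 kcal/mol.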